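The ethoxy member: `CCO[C:5](=[CH2:2])[CH2:9][O:4][C:1](OC)=[CH2:8]>>CCO[C:5]([CH2:2][CH2:8][C:1](OC)=[O:4])=[CH2:9]`. The dimethylcarbamoyl member: `CO[C:1](=[CH2:8])[O:4][CH2:9][C:5](C(=O)N(C)C)=[CH2:2]>>CO[C:1]([CH2:8][CH2:2][C:5](C(=O)N(C)C)=[CH2:9])=[O:4]`. The pair shown is made of two reactions of a single class: from left to right as drawn, a Claisen-type [3,3]-sigmatropic rearrangement of an allyl vinyl or allyl aryl ether, sulfide or amine each time.

Common to both reactions: the left-hand side is one open chain, with C2 double-bonded to C5, C5 bonded to C9, C9 to the ether oxygen O4, O4 to C1, and C1 double-bonded to C8, and a methoxy group also sits on C1. The right-hand side carries an ester group: C1 with its methoxy group and O4, joined through C8 and C2 to C5, with C9 now a methylene end on C5. New on the right-hand side is the carbon-carbon single bond C8-C2, which forms between the two methylene ends. Gone is O4-C9, which breaks. C1-O4 rises to a double bond, and so does C9-C5, while C8-C1 drops to a single bond, and C5-C2 likewise. The one group changed is the one on C5: an ethoxy group, bound through its oxygen, in the ethoxy member; a dimethylcarbamoyl group, bound through its carbonyl carbon, in the dimethylcarbamoyl member. On each side it stands right on C5, an atom whose bonds change, and next to C2 and C9, the carbons of the new bond and the lost one.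

The four numbers rest on the structures optimised at B3LYP-D3(BJ)/def2-SVP, on which the harmonic frequencies are computed at the same level; reaction energies are ranked with their signs, the more negative being the lower, and not ranked at 1.0 kcal/mol or less apart; either member's reaction energy is a difference between the reactant and the product, each at its lowest located minimum: right-hand side less left-hand side; neither the level nor the medium changes: each number is a reaction energy at B3LYP-D3(BJ)/def2-SVP in the gas phase; free energy is meant at 298.15 K, with each molecule as an ideal gas at 1 atm. Taken in electronic energy, the reaction energy is -37.1 kcal/mol in the ethoxy member's case and -38.2 kcal/mol in the dimethylcarbamoyl member's: the dimethylcarbamoyl member is lower in reaction energy by 1.1 kcal/mol. The ethoxy member has a reaction energy of -37.2 kcal/mol in free energy, the dimethylcarbamoyl member one of -36.8 kcal/mol: too close to call, the difference being 0.4 kcal/mol. Run the dimethylcarbamoyl member's reaction forwards and the ethoxy member's backwards, on paper: the energy of that exchange is the dimethylcarbamoyl member's reaction energy less the ethoxy member's. The step from electronic energy to free energy changes the reaction energy of the ethoxy member by -0.1 kcal/mol and that of the dimethylcarbamoyl member by +1.4 kcal/mol; the difference reads -1.1 kcal/mol in electronic energy and +0.4 kcal/mol in free energy and so changes by 1.5 kcal/mol. For 1,477 pairs from 1,515 reactions of the class, one reaction energy shifts by 0.7 kcal/mol and a pair's difference by 0.6 kcal/mol (median sizes); in eight pairs out of ten the difference changes by 1.2 kcal/mol at most; for the 1,083 pairs that can be ranked in electronic energy, the ranking in free energy is the same in 939, reversed in none and too close to call in 144; this pair was itself counted. For one more pair from the class, the difference in electronic energy is kept as the estimate in free energy, with 1.2 kcal/mol either way covering eight cases out of ten; the ranking is kept in 939 of 1,083 ranked pairs; for a single reaction energy the median shift is 0.7 kcal/mol, above the difference's 0.6 kcal/mol yet under two times that; agreement between the two settings is counted; the accuracy of the harmonic treatment is a separate matter. The rule, applied to this pair, misses by 1.5 kcal/mol, outside the 1.2 kcal/mol allowed; the dimethylcarbamoyl member lies lower in electronic energy, while in free energy no lower member can be named.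

How often such an estimate holds was counted on some computed cases of the class; for further cases it may hold less often.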